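The question is how far along its path the saddle point of this step lies, and where that places the step among the others of its class.

In the reaction as drawn, `C/[CH:2]=[CH:3]/[CH:6]=[CH:4]\[C:1](c1ccncc1)=[C:7]=O>>C[C@H:2]1[CH:3]=[CH:6][CH:4]=[C:1](c2ccncc2)[C:7]1=O`, a pyridyl group sits on C1, attached through the ring carbon opposite the ring nitrogen, and a methyl group sits on C2. C1 stands next to C7, which carries the oxygen and has no hydrogen. C2, at the other end of the reacting chain, bears one hydrogen beside its methyl group. C3, C6 and C4, which lie between, bear one hydrogen each and no other group.

As drawn, from left to right, this step is a six-electron ring closure of a dienylketene to a cyclohexa-2,4-dienone.

The reactant is an open chain. Reading from the methyl end, C2 is double-bonded to C3, C3 is single-bonded to C6, C6 is double-bonded to C4, C4 is single-bonded to C1, C1 is double-bonded to C7, and C7 is double-bonded to its oxygen. That makes three carbon-carbon double bonds along the chain, and the one at C1 shares C7 with the carbon-oxygen double bond. The pyridine ring is the one ring in the reactant.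

The two ends of the chain, C2 and C7, are the atoms that join. C7-C2 forms, and it is the one new bond of the step. Every other change among the reacting atoms is a change of order. C3-C2 drops to a single bond, C4-C6 drops to a single bond, and C7-C1 drops to a single bond. C1-C4 rises to a double bond, and C6-C3 rises to a double bond.

The product holds a new ring of six carbon atoms: C2, C3, C6, C4, C1 and C7. In it C7 is a carbonyl carbon bonded to C1 and C2. C1 still carries the pyridyl group and is double-bonded to C4. C2 is a saturated ring carbon with its hydrogen and its methyl group, and it is drawn as a stereocentre of one configuration.

A bond's progress is the share made of its change in Wiberg bond order from end to end of the path; the energies, electronic, in the gas phase, at B3LYP-D3(BJ)/def2-SVP, count from the minimum at the reactant end of the path. 4.5 kcal/mol up to the saddle point, -29.2 kcal/mol from end to end of the path. The saddle point in numbers: C7-C2 2.22 Å (bond order 0.27). There the forming bond has come 26% of its way; in its class, 138 steps computed alike, the median is 27% and eight of ten lie between 25% and 29%: this step lies at the lower edge of that span, within a point of its end. Halved at the median of their reaction energies, -29.2 kcal/mol, these steps show a median of 25% at the saddle points of the more downhill half and of 28% in the other half: in this class the bonds have come less far at the saddle points of the more downhill steps; this step is of the more downhill half. Beside two other classes computed alike, from the most downhill on, each with its median reaction energy and the median of how far the bonds have come at its saddle points: a 1,3-dipolar cycloaddition of a nitrile ylide to an alkene, 168 steps: -61.8 kcal/mol, 23%; this step's class, 138 steps: -29.2 kcal/mol, 27%; a Cope rearrangement, 509 steps: -2.0 kcal/mol, 49%. Within 2 points of the median of this step's class: there lie eight of ten or more of its steps, and so much a next step of the class has to allow for; less far the more downhill that next step is. At the more reliable ωB97M-V/def2-TZVP the median reaction energy for the 1,3-dipolar cycloaddition of a nitrile ylide to an alkene would be about -70 kcal/mol in place of -61.8 kcal/mol.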